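The task is to follow the step below along its path, to place its transition state and to give its barrier.

At the reactant end of the path stand two molecules, `C[C:2]#[N+:5][S-:3]` and `c1csc([CH:7]=[O:4])c1`, and the step as drawn joins them into `C[C:2]1=[N:5][S:3][C@H:7](c2cccs2)[O:4]1`. The step drawn here, read from left to right, is a 1,3-dipolar cycloaddition of a nitrile sulfide to a carbonyl group.

Read the first molecule atom by atom. C2 carries the methyl group and stands in a triple bond to N5. N5 carries a formal positive charge and is joined to S3, the terminal atom, which carries a formal negative charge. In the second molecule, C7 carries one hydrogen and the thiophene ring, attached at the ring carbon next to the ring sulfur. C7 also stands in a double bond to O4.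

Two bonds form, C2-O4 and S3-C7. C2 and S3 are the two ends of the three-atom chain C2, N5, S3, and O4 and C7 are the two atoms of the carbonyl group. The product is drawn with a new five-membered ring. Its atoms run C2, N5, S3, C7, O4 and close back on C2. In the drawn product C2-N5 is a double bond, where the reactant has a triple bond, and O4-C7 drops to a single bond. Neither N5 nor S3 carries a formal charge in the drawn product. C7 is a stereocentre there, bearing a hydrogen, S3, O4 and the thiophene ring. The methyl group on C2 and the thiophene ring are drawn unchanged on both sides.

What follows is electronic energy at B3LYP-D3(BJ)/def2-SVP in the gas phase wherever nothing else is named, with each barrier counted from the complex of the two partners. The bond orders are of Wiberg's kind, in the IAO basis. The path has a single stage.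

Where does the transition state lie? The transition state comes at 45% of the stretch of the path in which the bonds change. The bonds to look at are C2-O4 and S3-C7: at 45% of the stretch of the path in which the bonds change the electronic energy at B3LYP-D3(BJ)/def2-SVP in the gas phase is 12.2 kcal/mol above the complex of the two partners, with C2-O4 at 1.89 Å (bond order 0.35), S3-C7 at 2.61 Å (0.34).

How far have the bond changes come at the transition state? Judged by how far the bond changes have come at the transition state, 35% on average (under 40% early, over 60% late), the transition state is early; the per cent of the stretch says where it lies on the way, which is another measure.

How high is the barrier? The calculation gives a barrier in electronic energy above the complex of the two partners at B3LYP-D3(BJ)/def2-SVP in the gas phase that comes to 12.2 kcal/mol. Beside it stands a barrier in electronic energy above the complex of the two partners at ωB97M-V/def2-TZVP//B3LYP-D3(BJ)/def2-SVP in the gas phase that comes to 13.4 kcal/mol.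

Now C2-O4 and S3-C7 again: at 76% of the stretch of the path in which the bonds change the electronic energy at B3LYP-D3(BJ)/def2-SVP in the gas phase is 2.7 kcal/mol below the complex of the two partners, with C2-O4 at 1.44 Å (bond order 0.91), S3-C7 at 2.35 Å (0.66).

At 76% of that stretch the path is not yet at its end: the energy there lies 15.0 kcal/mol above the minimum at the product end of the path. The step has a reaction energy in electronic energy between the minima at the two ends of the path at B3LYP-D3(BJ)/def2-SVP in the gas phase that comes to -17.7 kcal/mol. With the geometries unchanged, a better level, ωB97M-V/def2-TZVP, gives this step a reaction energy of -28.0 kcal/mol.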